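Student: I am looking at the step `[CH:5]#[N+:4][NH-:8].CC(C)(C)O[CH:1]=[C:2](C)C>>CC(C)(C)O[C@H:1]1[NH:8][N:4]=[CH:5][C:2]1(C)C`. What happens to its bonds on the way across, and where does the barrier stand?

Tutor: Start with the bonds that have to be made. C5-C2 forms and N8-C1 forms, so two new bonds appear. Look at the ends of `[CH:5]#[N+:4][NH-:8]`: C5 carries one hydrogen and a triple bond to N4, N4 has the formal positive charge, and N8, with its hydrogen, has the formal negative charge. In `C[C:2](C)=[CH:1]OC(C)(C)C` the double bond joins C1, which carries the oxygen of the tert-butoxy group, to C2, which carries two methyl groups. C5 goes to C2 and N8 goes to C1, so a ring closes: the product `CC(C)(C)O[C@H:1]1[NH:8][N:4]=[CH:5][C:2]1(C)C` has a five-membered ring of C1, C2, C5, N4 and N8. No bond breaks outright in the drawing. What gives way is multiple bonding: C2-C1 drops to a single bond, and C5-N4 drops to a double bond. As drawn, from left to right, this step is a 1,3-dipolar cycloaddition of a nitrile imine to an alkene.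

Three questions stay open: where the barrier stands, how high it is, and in what order the two new bonds come. With energies in view, energies are given in electronic energy at B3LYP-D3(BJ)/def2-SVP in the gas phase and a barrier is counted from the complex of the two partners, unless something else is named. For the bonds, the bond orders are of Wiberg's kind, in the IAO basis and the charges are IAO charges.

Where does the transition state lie along the stretch in which C5-C2 and N8-C1 change? The transition state comes at 22% of the stretch of the path in which the bonds change. The calculation gives a barrier that comes to 12.3 kcal/mol in electronic energy above the complex of the two partners at B3LYP-D3(BJ)/def2-SVP in the gas phase. Beside it stands a barrier that comes to 15.0 kcal/mol in electronic energy above the complex of the two partners at ωB97M-V/def2-TZVP//B3LYP-D3(BJ)/def2-SVP in the gas phase.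

Is that saddle point early or late? Early or late is judged here by the bond orders: on average the two forming bonds have come 23% of their way at the transition state (early under 40%, late over 60%), which makes it early; the place on the way, in per cent of the stretch, is a second measure. Which of the two new bonds has come further at that point? At the transition state, N8-C1 is less advanced than C5-C2.

Do C5-C2 and N8-C1 change together or one after the other? Along the path N8-C1 lags behind C5-C2. Tracking each bond, C5-C2 has made half of its change by 31% of the stretch of the path in which the bonds change, while N8-C1 has made half of its change by 60% of that stretch. Along the path the bonds change in one stage.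

Turning to C5, C2, N8 and C1, the point at 49% of the stretch of the path in which the bonds change has an electronic energy at B3LYP-D3(BJ)/def2-SVP in the gas phase of 0.5 kcal/mol below the complex of the two partners, with 1.68 Å for C5-C2 (bond order 0.81), 2.50 Å for N8-C1 (0.39). Keep your eye on N8 and C1: the point at 98% of that stretch has an energy of -42.6 kcal/mol, with 1.52 Å for C5-C2 (bond order 0.97), 1.66 Å for N8-C1 (0.87).

At 98% of that stretch the path is not yet at its end: the energy there lies 13.2 kcal/mol above the minimum at the product end of the path. For the whole step the calculation finds a reaction energy of -55.8 kcal/mol in electronic energy between the minima at the two ends of the path at B3LYP-D3(BJ)/def2-SVP in the gas phase.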